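Look at the groups on the ketone `CC[C:1]1=[CH:6][C@@H:7](C)[C:9](=[O:3])[CH2:4]1` and you can read most of this case straight off the drawing. Count its ring and you get five atoms: C1, C6, C7, C9 and C4. C9 is the carbonyl carbon, bearing O3, and it has two ring neighbours. What sits on those neighbours? C7 carries a methyl group and a hydrogen, and it is a stereocentre as drawn; C4 is a methylene group. Each of them is joined onward to one end of the ring double bond between C1 and C6. C1 carries the ethyl group, and C6 carries a single hydrogen. On the other side of the arrow you find `CC[C:1](/[CH:6]=[CH:7]/C)=[CH2:4]` and `[C-:9]#[O+:3]`.

The step drawn here, read from left to right, is a cheletropic loss of carbon monoxide from a cyclic ketone to a diene.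

Which bonds have to change? Start at the carbonyl carbon, because you can see that it ends up in a molecule of its own. C7-C9 breaks, and C4-C9 breaks. Those are the two bonds that break, and no bond forms between atoms that were apart. What becomes of the carbon monoxide? C9-O3, drawn double in the ketone, is drawn triple in the small product, with a formal negative charge on C9 and a formal positive charge on O3. Now turn to the carbons left behind. C1-C4 rises to a double bond, and C4 becomes a methylene end on the carbon that bears the ethyl group. C7-C6 rises to a double bond, drawn trans, and C7 now bears its methyl group and one hydrogen, with its stereocentre gone. C6-C1 drops to a single bond, and it links the two new double bonds in an open chain.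

In this class one molecule passes through the saddle point; level, geometries and harmonic frequencies: B3LYP-D3(BJ)/def2-SVP, gas phase; both barriers count from the reactant at its lowest located minimum. The energy that vibrations keep at absolute zero, the zero-point energy, differs between starting point and saddle point: that difference is added. This reaction's barrier: 52.8 kcal/mol in electronic energy, 50.1 kcal/mol with zero-point energy; the correction is -2.7 kcal/mol. 383 reactions of the class are counted: their median correction is -2.5 kcal/mol, and four of five run from -2.8 kcal/mol to -2.3 kcal/mol. A margin of 0.3 kcal/mol around the electronic barrier less 2.5 kcal/mol took in at least four in five of these reactions: keep it for a further reaction. 52.8 kcal/mol less 2.5 kcal/mol leaves 50.3 kcal/mol; computed: 50.1 kcal/mol; the gap, 0.2 kcal/mol, lies inside the margin.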